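I start at the reactant end, with the ring of `O=S1(=O)CC=CC=C(c2ncco2)C1` whole and every bond as drawn. The reaction I have to follow is `O=[S:5]1(=O)[CH2:9][CH:7]=[CH:4][CH:1]=[C:6](c2ncco2)[CH2:3]1>>O=[S:5]=O.c1coc([C:6](/[CH:1]=[CH:4]\[CH:7]=[CH2:9])=[CH2:3])n1`. I walk round the ring. S5 is bonded to C9 and to C3. C9 is a methylene carbon, joined to C7. C7 and C4 share a double bond. C4 is joined to C1 by a single bond. C1 and C6 share a double bond. C6 carries the oxazole ring and is joined to C3, the second methylene carbon. That closes a ring of seven atoms, and S5 holds two oxygens as well.

The step drawn here, read from left to right, is a cheletropic loss of sulfur dioxide from a 2,7-dihydrothiepine 1,1-dioxide to a hexa-1,3,5-triene whose middle double bond is cis along the chain.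

Now the right side. I see `O=[S:5]=O` and `[CH2:9]=[CH:7]/[CH:4]=[CH:1]\[C:6](=[CH2:3])c1ncco1`. Two bonds must break: C9-S5 and C3-S5. Sulfur leaves with both its oxygens. The six carbons stay in one open chain. I redraw that chain. C9-C7 rises to a double bond. C4-C1 rises to a double bond. C6-C3 rises to a double bond. C7-C4 drops to a single bond. C1-C6 drops to a single bond. The oxazole ring stays on C6 on both sides.

That settles what changes. It leaves the how open. I fix my terms. For the energies, unless something else is named, an energy here is an electronic energy at B3LYP-D3(BJ)/def2-SVP in the gas phase and a barrier is counted from the minimum at the reactant end of the path. For the bonds, the bond orders are of Wiberg's kind, in the IAO basis and the charges are IAO charges.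

I take the open questions one at a time. Where on the path does the transition state lie? The transition state comes at 52% of the stretch of the path in which the bonds change. I look at C9-S5 and C3-S5 next. The point at 50% of the stretch of the path in which the bonds change has an electronic energy at B3LYP-D3(BJ)/def2-SVP in the gas phase of 19.7 kcal/mol above the minimum at the reactant end of the path, with 2.56 Å for C9-S5 (bond order 0.19), 2.13 Å for C3-S5 (0.42). For the climb itself, the calculation gives a 19.7 kcal/mol barrier above the minimum at the reactant end of the path, in electronic energy at B3LYP-D3(BJ)/def2-SVP in the gas phase. Beside it stands a 36.7 kcal/mol barrier above the minimum at the reactant end of the path, in electronic energy at ωB97M-V/def2-TZVP//B3LYP-D3(BJ)/def2-SVP in the gas phase.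

How far have the two breaking bonds come at the transition state? The two breaking bonds have made 62% of their change in bond order at the transition state, on average: by that measure (under 40% early, over 60% late) it is late; where it lies on the way, in per cent of the stretch, is another measure. The path has a single stage.

Do C9-S5 and C3-S5 change together, or one after the other? Along the path C3-S5 lags behind C9-S5. In numbers, C9-S5 has made half of its change by 34% of the stretch of the path in which the bonds change, and C3-S5 has made half of its change by 54% of that stretch.

I stay with S5 and look at C9 and C3 once more. The point at 97% of the stretch of the path in which the bonds change has an electronic energy at B3LYP-D3(BJ)/def2-SVP in the gas phase of 14.7 kcal/mol above the minimum at the reactant end of the path, with 2.97 Å for C9-S5 (bond order 0.03), 2.67 Å for C3-S5 (0.10).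

From the point at 97% of that stretch the energy has 2.5 kcal/mol yet to fall to the minimum at the product end of the path. The calculation gives a 12.2 kcal/mol reaction energy between the minima at the two ends of the path, in electronic energy at B3LYP-D3(BJ)/def2-SVP in the gas phase. Oxidised sulfur needs a larger basis than def2-SVP. With the geometries unchanged, a better level, ωB97M-V/def2-TZVP, gives this step a reaction energy of +22.0 kcal/mol.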